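The bonds at stake in `[CH:6]#[N+:7][O-:1].C[CH:3]=[S:9]>>C[C@@H:3]1[O:1][N:7]=[CH:6][S:9]1`: C6-S9 and O1-C3 have to be made, and those are the two that form. S9-C3 drops to a single bond. C6-N7 goes from the triple bond drawn on the left to the double bond drawn on the right. Nothing breaks outright: every pair of atoms bonded on the left is still bonded on the right.

The step drawn here, read from left to right, is a 1,3-dipolar cycloaddition of a nitrile oxide to a thiocarbonyl group.

Now the molecules, atom by atom. The nitrile oxide is `[CH:6]#[N+:7][O-:1]`, a chain of three heavy atoms running C6, N7, O1. C6 carries one hydrogen and no other group, so that end of the chain has no substituent. N7 bears the formal positive charge and O1 the formal negative charge, which leaves the molecule neutral overall.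

The thiocarbonyl partner is `C[CH:3]=[S:9]`. C3 is the thiocarbonyl carbon, and it carries a hydrogen and a methyl group. S9 is terminal and has C3 as its one neighbour. The methyl group on C3 is the one carbon group in the whole reaction that stands outside the reacting atoms.

Next, who pairs with whom. The carbon end of the nitrile oxide, C6, bonds to the sulfur S9. The oxygen end, O1, bonds to the carbon C3. Counting neighbours: C6 goes from two to three, S9 from one to two, O1 from one to two, and C3 from three to four. N7 keeps its two neighbours, C6 and O1.

The product is `C[C@@H:3]1[O:1][N:7]=[CH:6][S:9]1`, a five-membered ring. Walking round it: C3, O1, N7, C6, S9, and back to C3. The one double bond of the ring is C6-N7, and C6 still has its hydrogen. N7 and O1 carry no formal charge here. C3 now has four different attachments, namely the methyl group, a hydrogen, O1 and S9, which makes it a stereocentre, and the product is drawn as a single configuration.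

At the saddle point the reacting atoms form a ring of five atoms.

At B3LYP-D3(BJ)/def2-SVP in the gas phase: electronic energies, counted from the complex of the two partners; a bond's progress is the share made of its change in Wiberg bond order between the path's two ends. This step's barrier is 6.8 kcal/mol and its reaction energy -36.4 kcal/mol. The saddle point in numbers: C6-S9 2.45 Å (bond order 0.28) and O1-C3 2.35 Å (bond order 0.21). The 64 steps of its class, computed alike, have a median of 23% for how far the two forming bonds have come at the saddle point, and eight of ten lie between 18% and 24%; here it is 24% on the mean: this step lies at the upper edge of that span, within a point of its end. Cut in two at their median reaction energy, -35.4 kcal/mol, these steps part so: the more downhill half has its saddle points at a median of 20%, the other half at 24%: in this class the bonds have come less far at the saddle points of the more downhill steps; this step is of the more downhill half. Over 154 classes computed alike the classes' saddle points lie at a median of 26% in the most downhill third of the classes, by their median reaction energies (-108.0 kcal/mol to -35.0 kcal/mol), of 39% in the middle third and of 51% in the third at the uphill end (-10.0 kcal/mol to +38.3 kcal/mol); this step's class, at -35.4 kcal/mol, stands in the first third; for related steps textbooks know this direction, the more downhill the earlier the saddle point, as the Hammond postulate. In this step's class the bonds have come within 5 points of the class's median in eight of ten or more of the steps: so much to allow for on a next step of the class; less far the more downhill that next step is. On the same geometries the more reliable ωB97M-V/def2-TZVP puts this step's reaction energy about 7 kcal/mol lower than B3LYP-D3(BJ)/def2-SVP does, which would make it about -43 kcal/mol. At ωB97M-V/def2-TZVP the median reaction energy for this step's class would be about -45 kcal/mol in place of -35.4 kcal/mol.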